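Across `C[C:7](=[O:2])[N-:1][N+:5]#[C:4]C(F)(F)F>>C[c:7]1[o:2][c:4](C(F)(F)F)[n:5][n:1]1`, which bonds have to be made and broken, and what are the molecules on the two sides?

C4-O2 has to be made, and no link between two atoms has to be broken. The step drawn here, read from left to right, is a ring closure of an N-acyl nitrile imine to a 1,3,4-oxadiazole. The reactant is an open chain of five reacting atoms, O2, C7, N1, N5 and C4, with O2 and C4 at its two ends. C7 is a carbonyl carbon: it bears a methyl group and is double-bonded to O2. N1 carries the formal negative charge and N5 the formal positive charge, and N5 is joined to C4 by a triple bond. C4 bears the trifluoromethyl group. The product is a neutral five-membered ring, closed by C4-O2, in which O2 stands between C7 and C4 and the nitrogens N1 and N5 are neighbours. None of the five ring atoms carries a hydrogen. Written with localised bonds, the ring shows three further changes: C7-O2 drops to a single bond, N1-C7 rises to a double bond, and C4-N5, triple in the reactant, is a double bond in the product.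

Reaction energies are differences between the reactant and the product, each at its lowest located minimum; the comparison is of electronic energies in the gas phase; both levels are run on one set of geometries, from B3LYP-D3(BJ)/def2-SVP. For this step the calculation gives a reaction energy of -45.6 kcal/mol at M06-2X/def2-TZVP and of -47.8 kcal/mol at ωB97M-V/def2-TZVP: a shift of -2.2 kcal/mol. Among the 134 steps counted for this class, the median shift is -3.3 kcal/mol, with eight of ten between -3.6 kcal/mol and -3.1 kcal/mol; this step is among those counted and lies over that span. For a further step in this class, the estimate of the reaction energy at ωB97M-V/def2-TZVP is the value at M06-2X/def2-TZVP less 3.3 kcal/mol, give or take 0.3 kcal/mol, that span's farthest reach from its median; it is the shift's spread that the margin measures: how near either level comes to the true value is another matter. Applied to this step, the rule turns -45.6 kcal/mol into -48.9 kcal/mol (less 3.3 kcal/mol); the calculation at ωB97M-V/def2-TZVP has -47.8 kcal/mol, 1.1 kcal/mol away, outside the margin.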